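`CCC[C:7](/[CH:4]=[CH:2]\[CH:8]=[CH2:6])=[C:5]=O`

I start with what sits on the reacting atoms. A propyl group sits on C7. C7 also carries the ketene carbon C5, which bears the oxygen, and C4, the first carbon of an unsaturated chain. That chain runs through C2 and C8 and ends at C6, a methylene end. Written out, the step is `CCC[C:7](/[CH:4]=[CH:2]\[CH:8]=[CH2:6])=[C:5]=O>>CCC[C:7]1=[CH:4][CH:2]=[CH:8][CH2:6][C:5]1=O`.

The step drawn here, read from left to right, is a six-electron ring closure of a dienylketene to a cyclohexa-2,4-dienone.

Now I read the bonds. The product has a six-membered ring. C5-C6 is the new bond. C7-C4 rises to a double bond, and C2-C8 rises to a double bond. C5-C7 drops to a single bond. C4-C2 drops to a single bond, and C8-C6 drops to a single bond.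

What would a forecaster make of this? The forecaster reasoned that a ketene end would make this closure much easier than that of a plain hydrocarbon triene. The forecaster pictured the ketene carbon as electron poor and the methylene end as nucleophilic. It reasoned that the chain would only need to coil and bring C5 and C6 together. The main cost should be that folding plus early pyramidalization at C6. Counting from the most stable extended conformer should add a little more. The forecaster expected a low barrier. For the energy of the whole step, it reasoned that turning a high-energy ketene into an ordinary conjugated ketone should be strongly favourable. Ring formation and lost cross-conjugation were expected to cost only a small amount, but the forecaster was mistaken to count the latter, since the dienylketene is linearly conjugated and has no cross-conjugation to lose.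

Now I need real numbers. What follows is electronic energy at ωB97M-V/def2-TZVP on geometries from B3LYP-D3(BJ)/def2-SVP in the gas phase wherever nothing else is named, with each barrier counted from the reactant at its lowest located minimum.

I take the climb first. The calculation arrives at a 12.2 kcal/mol barrier in electronic energy above the reactant at its lowest located minimum at ωB97M-V/def2-TZVP//B3LYP-D3(BJ)/def2-SVP in the gas phase. The blind forecast of 15.0 kcal/mol for the barrier in electronic energy above the reactant at its lowest located minimum at ωB97M-V/def2-TZVP//B3LYP-D3(BJ)/def2-SVP in the gas phase lies 2.8 kcal/mol over the calculated value.

Next I keep the structures and change the method. With the saddle point and the minima on both sides kept as optimised at B3LYP-D3(BJ)/def2-SVP, the barrier in electronic energy above the reactant at its lowest located minimum in the gas phase comes to 9.6 kcal/mol at B3LYP-D3(BJ)/def2-SVP, 12.7 kcal/mol at ωB97X-D/6-311+G(d,p), 13.0 kcal/mol at ωB97X-D/def2-TZVP and 12.2 kcal/mol at ωB97M-V/def2-TZVP. I check each step away from the starting method. Going from B3LYP-D3(BJ)/def2-SVP to ωB97X-D/6-311+G(d,p)//B3LYP-D3(BJ)/def2-SVP, in electronic energy in the gas phase, raises the barrier, counted from the reactant at its lowest located minimum, by 3.0 kcal/mol. Going from B3LYP-D3(BJ)/def2-SVP to ωB97X-D/def2-TZVP//B3LYP-D3(BJ)/def2-SVP, in electronic energy in the gas phase, raises the barrier, counted from the reactant at its lowest located minimum, by 3.4 kcal/mol.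

Solvent comes last for the climb. Going from the gas phase to a conductor-like polarizable continuum model of acetonitrile at B3LYP-D3(BJ)/def2-SVP, in electronic energy, moves the barrier, counted from the reactant at its lowest located minimum, by 0.2 kcal/mol, which counts as about the same. Going from the gas phase to the SMD (solvation model based on density) continuum model of acetonitrile at B3LYP-D3(BJ)/def2-SVP, in electronic energy, moves the barrier, counted from the reactant at its lowest located minimum, by 0.8 kcal/mol, which counts as about the same. Going from the gas phase to a conductor-like polarizable continuum model of toluene at B3LYP-D3(BJ)/def2-SVP, in electronic energy, moves the barrier, counted from the reactant at its lowest located minimum, by 0.1 kcal/mol, which counts as about the same. Going from the gas phase to the SMD (solvation model based on density) continuum model of toluene at B3LYP-D3(BJ)/def2-SVP, in electronic energy, moves the barrier, counted from the reactant at its lowest located minimum, by 0.7 kcal/mol, which counts as about the same.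

That leaves where the step leads. Closing the ring comes with a reaction energy of -33.0 kcal/mol in electronic energy between the minima at the two ends of the path at ωB97M-V/def2-TZVP//B3LYP-D3(BJ)/def2-SVP in the gas phase. Beside it stands a reaction energy of -33.2 kcal/mol in electronic energy between the minima at the two ends of the path at B3LYP-D3(BJ)/def2-SVP in the gas phase. A second count gives a reaction energy of -30.3 kcal/mol in electronic energy between the separate, relaxed molecules of the two sides at ωB97M-V/def2-TZVP//B3LYP-D3(BJ)/def2-SVP in the gas phase. The blind forecast of -20.0 kcal/mol for the reaction energy in electronic energy between the separate, relaxed molecules of the two sides at ωB97M-V/def2-TZVP//B3LYP-D3(BJ)/def2-SVP in the gas phase lies 10.3 kcal/mol over the calculated value.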